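`Cl[C:1]#[N+:5][N-:4]c1ccccc1.c1cc([C:2]#[CH:3])co1`

The bonds to make are C1-C2 and N4-C3, and both can be read off the labels of `Cl[C:1]#[N+:5][N-:4]c1ccccc1.c1cc([C:2]#[CH:3])co1>>Cl[c:1]1[n:5][n:4](-c2ccccc2)[cH:3][c:2]1-c1ccoc1`. As drawn, from left to right, this step is a 1,3-dipolar cycloaddition of a nitrile imine to an alkyne. The nitrile imine `Cl[C:1]#[N+:5][N-:4]c1ccccc1` is a chain of three atoms, C1, N5 and N4. C1 carries a chlorine and is drawn with a triple bond to N5, which bears the formal positive charge. N5 is singly bonded to N4, which bears the formal negative charge and carries a phenyl ring. The alkyne `c1cc([C:2]#[CH:3])co1` has its triple bond between C2 and C3. C3 is the terminal carbon and carries one hydrogen. C2 carries a furan ring, attached through a ring carbon that is not bonded to the ring oxygen. The two new bonds join the ends of the chain to the ends of the alkyne: C1, with its chlorine, bonds to C2, with its furan ring, and N4, with its phenyl ring, bonds to C3, with its hydrogen. No bond breaks outright as drawn. The product `Cl[c:1]1[n:5][n:4](-c2ccccc2)[cH:3][c:2]1-c1ccoc1` is a pyrazole, a new five-membered ring in which the drawn triple bonds C1-N5 and C2-C3 have become ring bonds, N5 bears no group, and the formal charges are gone. Geometries from B3LYP-D3(BJ)/def2-SVP; on them electronic energies in the gas phase, barriers from the separated molecules. 9.9 kcal/mol at B3LYP/def2-SVP, 2.4 kcal/mol at B3LYP-D3(BJ)/def2-SVP: this step's barrier moves by -7.5 kcal/mol between the two. That move has a median of -6.0 kcal/mol in its class (112 steps computed alike) and runs from -7.6 kcal/mol to -4.8 kcal/mol in eight of ten: this step lies inside that span. What carries over to a next step computed alike is the barrier at B3LYP/def2-SVP plus the class's median, with an allowance of 1.6 kcal/mol, as an estimate of the barrier at B3LYP-D3(BJ)/def2-SVP: in the class itself that held for eight of ten or more of the steps. For this step the sum of 9.9 kcal/mol and the median is 3.9 kcal/mol; the barrier at B3LYP-D3(BJ)/def2-SVP is 2.4 kcal/mol, 1.5 kcal/mol away, within the allowance; without the median the distance is 7.5 kcal/mol. The 112 steps counted do not include this step.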